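`C[C:8]#[N+:1][S-:3].N#CC/[N:9]=[CH:6]/c1ccccc1>>C[C:8]1=[N:1][S:3][C@H:6](c2ccccc2)[N:9]1CC#N`

`C[C:8]#[N+:1][S-:3].FC(F)(F)/[N:9]=[CH:6]/c1ccccc1>>C[C:8]1=[N:1][S:3][C@@H:6](c2ccccc2)[N:9]1C(F)(F)F`

Taken from left to right as drawn, each of the two reactions is a 1,3-dipolar cycloaddition of a nitrile sulfide to an imine.

Same in both members: the nitrile sulfide on the left-hand side, with a methyl group on C8, C8 triple-bonded to N1, and N1 bonded to S3. N1 carries the positive formal charge and S3 the negative one. Its partner in both members is an imine with N9 double-bonded to C6, and C6 bears a phenyl group and a hydrogen. Both members have two molecules on the left-hand side and one on the right-hand side. That one molecule is a five-membered ring with one sulfur, two nitrogens and two carbons. Atom by atom, the ring reads C8, N1, S3, C6, N9, closing back on C8.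

Two bonds form, in both members alike: C8-N9 and S3-C6. No link between two atoms on the left-hand side is gone entirely on the right-hand side. C8-N1 goes from triple to double, and N9-C6 drops to a single bond. The formal charges on N1 and S3 are gone.

Now the one change between the members. The cyanomethyl member has a cyanomethyl group on N9: a methylene carbon bonded directly to N9, with the cyano group on that carbon. The trifluoromethyl member has a trifluoromethyl group there: a carbon bonded directly to N9, with three fluorines on it. Either group sits on an atom whose bonds change. On the left-hand side that atom is the imine nitrogen, and on the right-hand side it is the ring nitrogen between C6 and C8.

In the solvent model no structure is relaxed again: reactants and products stand as optimised in the gas phase; the reaction energies compared are electronic ones, from the single level B3LYP-D3(BJ)/def2-SVP; reaction energies are ranked with their signs, the more negative being the lower, and not ranked at 1.0 kcal/mol or less apart; either member's reaction energy is a difference between the separate, relaxed molecules of the two sides: right-hand side less left-hand side.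

For the reaction energy in the gas phase the calculation returns -38.8 kcal/mol for the cyanomethyl member and -35.8 kcal/mol for the trifluoromethyl member: the cyanomethyl member is lower in reaction energy by 3.0 kcal/mol.

In a conductor-like polarizable continuum model of toluene the reaction energy of the cyanomethyl member is -37.1 kcal/mol and that of the trifluoromethyl member -33.0 kcal/mol; the difference comes to 4.1 kcal/mol, and the lower value belongs to the cyanomethyl member.

The difference, the trifluoromethyl member's reaction energy less the cyanomethyl member's, is what a formal exchange would cost or give: the trifluoromethyl member's reaction forwards together with the cyanomethyl member's backwards.

As the medium changes, the cyanomethyl member's reaction energy shifts by +1.7 kcal/mol, the trifluoromethyl member's by +2.8 kcal/mol; with its sign, the difference is +3.0 kcal/mol before and +4.1 kcal/mol after the change, 1.1 kcal/mol apart.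

Within the class (71 counted pairs from 58 reactions), signs aside, the median is 1.3 kcal/mol for a reaction energy's shift and 0.9 kcal/mol for a difference's change, and 1.2 kcal/mol bounds the change in eight pairs out of ten; a lower member is named in the gas phase in 54 pairs; in the conductor-like model of toluene that member stays lower in 52, gives way in 1, and the call is too close in 1; this pair was itself counted for the class.

For a pair of the class that was not counted, carry the difference in the gas phase over unchanged; eight times out of ten the difference in the conductor-like model of toluene lies within 1.2 kcal/mol of that; in 52 of the 54 ranked pairs the lower member stays the same; one reaction energy alone shifts by 1.3 kcal/mol in the median, more than the 0.9 kcal/mol of a difference but short of double; whether the continuum model is right in itself, these counts do not say.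

For this pair the rule is off by 1.1 kcal/mol, a miss within the 1.2 kcal/mol that covers eight pairs in ten; and the cyanomethyl member keeps the lower reaction energy from the gas phase to the conductor-like model of toluene.

How often such an estimate holds was counted on some computed cases of the class; for further cases it may hold less often.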